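For `C[S@@:2](=[O:6])[C@:1](C)(c1ccccc1)[CH3:3]>>C[S:2][OH:6].C[C:1](c1ccccc1)=[CH2:3]`, which bonds are made and broken, what stands at the reacting atoms, and how high is the barrier?

As drawn, from left to right, this step is a sulfoxide syn elimination.

H3-O6 has to be made, and H3-C3 and C1-S2 have to be broken. The reactant `C[S@@](=O)C(C)(C)c1ccccc1` is a single molecule in which S2 carries a methyl group, O6 and C1. C1 carries S2, a phenyl group, a methyl group and C3, and it holds no hydrogen itself. C3 is a methyl carbon that holds H3 and two further hydrogens. H3 passes from C3 to O6, an atom drawn doubly bonded to S2 in the reactant and singly bonded to it in the product. One molecule becomes two. One product, `C[S:2][OH:6]`, is a sulfenic acid, in which S2 bears the methyl group and O6 ends in H3. The other product, `[CH2:3]=[C:1](C)c1ccccc1`, is an alkene: C3-C1 rises to a double bond, C3 is a methylene end, and C1 holds the phenyl group and the methyl group.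

A barrier is counted from the reactant at its lowest located minimum; all barriers rest on electronic energies from B3LYP-D3(BJ)/def2-SVP; a solvent model enters by single points alone, on the geometries optimised in the gas phase. This step's barrier is 19.6 kcal/mol in the gas phase and 20.7 kcal/mol in a conductor-like polarizable continuum model of toluene; that makes a shift of +1.1 kcal/mol. Taking the 106 counted steps of the class together, the same change of medium shifts the barrier by +1.1 kcal/mol in the median, and by +0.4 kcal/mol to +1.6 kcal/mol in eight of ten; this step, itself counted, lies within that span. With a further step of the class in view, to get the barrier in the conductor-like model of toluene, add 1.1 kcal/mol to the one in the gas phase; the margin on that is 0.7 kcal/mol, the farthest that the span runs from its median; no error of a continuum model is in that margin, only the spread of the shift; with 0.7 kcal/mol of margin on 1.1 kcal/mol, eight cases of ten share the sign of the shift, while its size runs from +0.4 kcal/mol to +1.6 kcal/mol. Put to this step, the rule gives 19.6 kcal/mol plus 1.1 kcal/mol, or 20.7 kcal/mol: to the tenth the barrier computed in the conductor-like model of toluene; had nothing been added, 1.1 kcal/mol would lie between the two. This step's gas-phase barrier is better taken from ωB97M-V/def2-TZVP, which on the same geometries gives 34.3 kcal/mol.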